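`C[CH2:7][OH:2].NC=[C:3]=[NH:8]`

Four bonds have to change hands in this step: C7-H7 breaks and O2-H2 breaks in the alcohol, while H7-C3 forms and H2-N8 forms in its partner. The whole reaction is `C[CH2:7][OH:2].NC=[C:3]=[NH:8]>>C[CH:7]=[O:2].N/C=[CH:3]/[NH2:8]`. In `C[CH2:7][OH:2]` the carbon C7 carries both the hydrogen H7 and the hydroxyl oxygen O2, and O2 carries H2. In `NC=[C:3]=[NH:8]` the carbon C3 is doubly bonded to the nitrogen N8 on one side and to a further carbon on the other. Two hydrogen atoms thus pass from one molecule to the other. On the donor side C7-O2 rises to a double bond, which leaves the aldehyde `C[CH:7]=[O:2]`. On the receiving side N8-C3 drops to a single bond, which leaves `N/C=[CH:3]/[NH2:8]`, with the former H7 on C3 and the former H2 on N8. At the saddle point the reacting atoms H2, O2, C7, H7, C3 and N8 form a ring of six atoms.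

The saddle point and the minima on both sides were optimised at B3LYP-D3(BJ)/def2-SVP in the gas phase; every other level enters as a single point on those geometries. How high is the barrier at the level of the geometries? What do the two other functionals, each with its own basis set, make of the same structures? By how much does the number move from one level to another?

As a convention, energies are given in electronic energy at B3LYP-D3(BJ)/def2-SVP in the gas phase, unless something else is named, and a barrier is counted from the separated molecules. For the transfer of the two hydrogen atoms the calculation gives a 16.1 kcal/mol barrier in electronic energy above the separated molecules at B3LYP-D3(BJ)/def2-SVP in the gas phase. Next comes the Minnesota functional, for which the calculation gives a 26.3 kcal/mol barrier in electronic energy above the separated molecules at M06-2X/def2-TZVP//B3LYP-D3(BJ)/def2-SVP in the gas phase. The range-separated functional gives a 26.8 kcal/mol barrier in electronic energy above the separated molecules at ωB97M-V/def2-TZVP//B3LYP-D3(BJ)/def2-SVP in the gas phase.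

The reaction energies are taken in the same order of levels. The level of the geometries gives a reaction energy of -21.4 kcal/mol in electronic energy between the separate, relaxed molecules of the two sides at B3LYP-D3(BJ)/def2-SVP in the gas phase. The calculation then gives a reaction energy of -18.0 kcal/mol in electronic energy between the separate, relaxed molecules of the two sides at M06-2X/def2-TZVP//B3LYP-D3(BJ)/def2-SVP in the gas phase. The third value is a reaction energy of -19.6 kcal/mol in electronic energy between the separate, relaxed molecules of the two sides at ωB97M-V/def2-TZVP//B3LYP-D3(BJ)/def2-SVP in the gas phase.

There remain the shifts of the barrier against the level of the geometries. According to the calculation, going from B3LYP-D3(BJ)/def2-SVP to M06-2X/def2-TZVP//B3LYP-D3(BJ)/def2-SVP, in electronic energy in the gas phase, raises the barrier, counted from the separated molecules, by 10.2 kcal/mol. Likewise, going from B3LYP-D3(BJ)/def2-SVP to ωB97M-V/def2-TZVP//B3LYP-D3(BJ)/def2-SVP, in electronic energy in the gas phase, raises the barrier, counted from the separated molecules, by 10.7 kcal/mol.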